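`[RhH:1]<-1(<-[CH2:2]=[CH:3]1[C@H]1OC(N[C@@H]1c1ccc(OC)cc1)=O)(<-[C-:4]#[O+])(<-[P](C)(C)c1ccccc1)<-[C-]#[O+]`

We begin with the organic partner: a vinyl group on an oxazolidinone ring, held side-on to a rhodium centre through C2 and C3, with a para-methoxyphenyl group on the neighbouring ring carbon. We put the whole step on the board: `[RhH:1]<-1(<-[CH2:2]=[CH:3]1[C@H]1OC(N[C@@H]1c1ccc(OC)cc1)=O)(<-[C-:4]#[O+])(<-[P](C)(C)c1ccccc1)<-[C-]#[O+]>>[Rh:1]([C@H:3]([C@@H]1[C@@H](c2ccc(cc2)OC)NC(=O)O1)[CH3:2])(<-[C-:4]#[O+])(<-[P](c1ccccc1)(C)C)<-[C-]#[O+]`. The source of geometries and energies is OrbMol v2, which is a neural network potential. In the starting complex Rh1 carries dimethylphenylphosphine and two carbon monoxide ligands, and H1 sits on the metal as well, beside the alkene. The step is a hydride shift from rhodium to the end carbon of a bound alkene. In the drawing C2-H1 forms while Rh1-H1 and Rh1-C2 break, while C3 stays on Rh1 and ends up carrying the ring and C2 as a methyl group. The oxazolidinone and its methoxyphenyl group ride along as spectators in the drawing, and we leave them aside for now.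

Now we ask what the drawing leaves open. Is the alkene already lined up with the metal-hydrogen bond? The alkene starts turned across the bond from Rh1 to H1 and must line up on the way. Which arrangements of the ligands around the metal enter our picture? Forms with the ligands rearranged were not computed.

How far has H1 travelled by the saddle point? Rh1-H1 runs from 1.56 Å in the first minimum to 1.62 Å in the transition structure, and at the saddle point C2-H1 is 1.58 Å, in the second minimum 1.09 Å. We turn to the metal and its hold on the alkene carbons. Rh1-C2 reads 2.25 Å at the saddle, and at the transition state Rh1-C3 comes to 2.14 Å. The angles around the moving hydrogen complete the sketch of the saddle point on our board. The angle C3-Rh1-H1 measures 75° at the transition state, and the angle Rh1-H1-C2 is 89° in the transition state. What happens to the bond between the alkene carbons as the hydrogen arrives? C3-C2 stands at 1.44 Å in the transition state, against 1.40 Å in the first minimum and 1.53 Å in the second minimum. Does the carbon monoxide ligand at C4 feel any of this? Rh1-C4 is 1.94 Å in the first minimum, 1.97 Å in the transition structure and 1.89 Å in the second minimum.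

Energies come next, and we note first how they were made. OrbMol v2 approximates ωB97M-V/def2-TZVPD; a small network trained at this level on similar steps corrected its electronic energies. Zero-point energy is missing from the electronic energies, and a hydrogen moves in this step. The scale is gas-phase electronic energy, from the first minimum. Along this path the profile gives a climb of 16.4 kcal/mol to the saddle point. One initial conformer underlies the barrier. The step ends 3.5 kcal/mol below its start, which leaves a barrier that comes to 19.9 kcal/mol for the way back.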